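The forecaster thought, on seeing `C[C:8](=[O:1])[CH:6](O)[C:3](N)=O` next to `C/[C:8](=[CH:6]\O)[O:1][C:3](N)=O`, of a carbamoyl group that walks from carbon to oxygen. Let us draw that on the board. In the reactant C3 carries the amino group and its own oxygen, and it is bonded to C6. C6 bears the hydroxyl group and is bonded to the ketone carbon C8, which carries a methyl group and the oxygen O1. In the product C3 hangs on O1. C3-C6 breaks and C3-O1 forms. C8-C6 rises to a double bond, and C8-O1 drops to a single bond. The hydroxyl group stays where it is, on C6.

The forecaster pictured the migrating carbon as a bridge between its two termini in a small ring. It reasoned that such a carbon would have to keep partial bonding to both ends while the ketone reorganises. In the forecaster's view neither the hydroxyl group nor the amino group would stabilise a bridging carbon of that kind. The forecaster argued that the amide nitrogen should make the approach of O1 to C3 less favourable than for a simple acyl group. The barrier was therefore expected to be high. The forecaster judged that the product would lie near the reactant in energy or somewhat above it, so that the saddle point should sit near the middle of the path. For the geometry it pictured a roughly symmetric bridge, in which the breaking bond would be stretched and the forming bond would be somewhat the shorter of the two.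

Now we go to the optimised saddle point, and we begin with the geometry. The four reacting atoms C3, C6, C8 and O1 close a ring there. We take the new bond to oxygen, and the calculation finds C3-O1 measuring 1.80 Å at the transition state. On that distance, the forecast of 1.90 Å for C3-O1 came out 0.10 Å too long, which counts as a hit. For scale, the same pair of atoms ends as C3-O1 measuring 1.37 Å at the product end of the path. The old bond to carbon starts as C3-C6 measuring 1.55 Å at the reactant end of the path, and the saddle point has C3-C6 measuring 2.12 Å at the transition state. The forecast of 2.10 Å for C3-C6 came out 0.02 Å too short, which counts as a hit.

How far have the bonds come by then? A word on the bookkeeping: bond orders are Wiberg bond orders in the IAO basis and charges are IAO charges, at B3LYP-D3(BJ)/def2-SVP. By that count, C3-O1 stands at 44% of its change in bond order at the transition state, and C3-C6 stands at 64% of its change in bond order. Over the pair, the two forming and breaking bonds have made 54% of their change in bond order on average. The ring's other two bonds appear as C8-C6 with a bond order of 1.31 and C8-O1 with a bond order of 1.37. As to where on the path this structure lies, the blind forecast that the transition state would be central holds: the saddle point is central.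

What remains is the height of the climb. Our convention for it: what follows is electronic energy at M06-2X/def2-TZVP on geometries from B3LYP-D3(BJ)/def2-SVP in the gas phase wherever nothing else is named, with each barrier counted from the minimum at the reactant end of the path. The shift of the carbamoyl group comes with a barrier in electronic energy above the minimum at the reactant end of the path at M06-2X/def2-TZVP//B3LYP-D3(BJ)/def2-SVP in the gas phase that comes to 74.4 kcal/mol. For this height, the blind forecast of 50.0 kcal/mol for the barrier in electronic energy above the minimum at the reactant end of the path at M06-2X/def2-TZVP//B3LYP-D3(BJ)/def2-SVP in the gas phase came out 24.4 kcal/mol too low.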